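Which bonds change in the step `C/[N+:3]([CH2-:6])=[CH:4]/[C:5](C)=O.C[N:2]=[CH2:8]>>C[N:3]1[CH2:6][N:2](C)[CH2:8][C@H:4]1[C:5](C)=O`, in what sequence, and how high is its barrier?

The answer opens with the frontier orbitals of the two molecules. Partner A is `[CH2-:6]/[N+:3](C)=[CH:4]\[C:5](C)=O`, which bears N3, C4, C5 and C6, and partner B is `[CH2:8]=[N:2]C`, which bears N2 and C8. Partner A has the HOMO of partner A at -5.2 eV at B3LYP-D3(BJ)/def2-SVP and the LUMO of partner A at -1.3 eV at B3LYP-D3(BJ)/def2-SVP. Partner B has the HOMO of partner B at -6.9 eV at B3LYP-D3(BJ)/def2-SVP and the LUMO of partner B at -0.3 eV at B3LYP-D3(BJ)/def2-SVP. Which pairing of a HOMO with a LUMO lies closer in energy? The gap from the HOMO of partner A to the LUMO of partner B at B3LYP-D3(BJ)/def2-SVP, 4.9 eV, is smaller than the gap from the HOMO of partner B to the LUMO of partner A at B3LYP-D3(BJ)/def2-SVP, 5.6 eV.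

Now the structures. The step drawn here, read from left to right, is a 1,3-dipolar cycloaddition of an azomethine ylide to an imine. Two bonds form, C4-C8 and C6-N2, and they join the two carbon ends of partner A to the carbon and the nitrogen of partner B. C8-N2 and N3-C4 each drop to a single bond. The product `C[C:5](=O)[C@@H:4]1[CH2:8][N:2](C)[CH2:6][N:3]1C` holds a five-membered ring. C4 carries the carbonyl group through C5, and N3 and N2 each carry a methyl group.

What lengths do the two forming bonds have at the transition state? The optimised structure, endo and with the C5 carbonyl group s-cis to N3-C4, has a single imaginary frequency of 379i cm-1 and shows 2.67 Å for C4-C8 and 1.98 Å for C6-N2 at the transition state. For comparison, the path closes with C4-C8 measuring 1.55 Å at the product end of the path and C6-N2 measuring 1.45 Å.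

Bond orders are Wiberg bond orders in the IAO basis and charges are IAO charges, at B3LYP-D3(BJ)/def2-SVP. Which of the two forming bonds has come further? The bond order of C6-N2 at the transition state, 0.42, is larger than that of C4-C8, 0.19. In the calculation, C4-C8 stands at 20% of its change in bond order at the transition state, and C6-N2 stands at 42% of its change in bond order. What of the neighbouring bonds? They stand at C8-N2 with a bond order of 1.67, C4-C5 with a bond order of 1.25 and C6-N3 with a bond order of 1.36.

In what sequence do the events run? Along the path C6-N2 changes before C4-C8, and the path runs in two stages through a single transition state, with no minimum between them. Where between reactant and product does the saddle point lie? This is an early transition state, and the two forming bonds have made 31% of their change in bond order on average at the transition state.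

Energies come next, and the level is ωB97M-V/def2-TZVP//B3LYP-D3(BJ)/def2-SVP in the gas phase, the energies are given in electronic energy and a barrier is counted from the complex of the two partners, unless something else is named. What does it cost to bend each partner into shape? Partner A takes 10.4 kcal/mol of electronic energy to distort partner A into its transition-state shape at B3LYP-D3(BJ)/def2-SVP in the gas phase. Partner B takes 2.9 kcal/mol of electronic energy to distort partner B into its transition-state shape at B3LYP-D3(BJ)/def2-SVP in the gas phase. Against this cost stands an electronic interaction energy of -12.8 kcal/mol between the two distorted partners at the transition state at B3LYP-D3(BJ)/def2-SVP in the gas phase.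

How high is the climb? The computed profile has a barrier that comes to 10.5 kcal/mol in electronic energy above the complex of the two partners at ωB97M-V/def2-TZVP//B3LYP-D3(BJ)/def2-SVP in the gas phase. Where does the step end? It ends with a reaction energy of -38.2 kcal/mol in electronic energy between the minima at the two ends of the path at ωB97M-V/def2-TZVP//B3LYP-D3(BJ)/def2-SVP in the gas phase.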